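Which groups sit on the reacting atoms of `C[N-:1][N+:8]#[C:4]c1ccc(F)cc1.C[C:5]#[CH:9]>>C[n:1]1[n:8][c:4](-c2ccc(F)cc2)[cH:9][c:5]1C`? In `C[N-:1][N+:8]#[C:4]c1ccc(F)cc1`, a chain of three atoms carries the reacting ends and the formal charges: N1 bears a methyl group and the negative charge, N8 bears the positive charge, and C4 bears a phenyl ring with fluorine para to C4. In the terminal alkyne `[CH:9]#[C:5]C`, C5 bears a methyl group and C9 bears a hydrogen.

The step drawn here, read from left to right, is a 1,3-dipolar cycloaddition of a nitrile imine to an alkyne.

Which atoms join? Two bonds form: C4-C9 links the carbon bearing the fluorophenyl ring to the alkyne carbon bearing hydrogen, and N1-C5 links the methylated nitrogen to the alkyne carbon bearing methyl. C4-N8 and C9-C5 are each drawn as triple bonds in the reactants and as ring bonds in the product.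

What is new in the product? `C[c:5]1[cH:9][c:4](-c2ccc(F)cc2)[n:8][n:1]1C` holds a five-membered ring with two adjacent nitrogen atoms and no formal charges. Its two methyl groups stand on the neighbours N1 and C5.

On geometries from B3LYP-D3(BJ)/def2-SVP throughout: electronic energies in the gas phase, with barriers from the separated molecules. From B3LYP-D3(BJ)/def2-SVP to B3LYP-D3(BJ)/def2-TZVP this step's barrier goes from 5.3 kcal/mol to 7.8 kcal/mol: by +2.5 kcal/mol. The 112 steps of its class computed alike show +2.5 kcal/mol in the median for that change, eight of ten between +2.0 kcal/mol and +3.6 kcal/mol: this step lies inside that span. For a next step of this class computed alike: add the class's median to the barrier at B3LYP-D3(BJ)/def2-SVP and allow for 1.1 kcal/mol: in eight of ten or more of these steps the sum lay that near the barrier at B3LYP-D3(BJ)/def2-TZVP. Taken as it is, this step's barrier at B3LYP-D3(BJ)/def2-SVP misses the one at B3LYP-D3(BJ)/def2-TZVP by 2.5 kcal/mol; adding the median gives 7.8 kcal/mol and leaves 0.0 kcal/mol: within the allowance. This step belongs to the 112 steps counted.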